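`O=[CH:5][NH:9]C[CH:4]=[O:8]`

Student: If I quote a barrier for this rearrangement, how much does the number depend on the level I name with it?

Tutor: Start with the bonds, by their labels. C4-N9 forms and O8-C5 forms, while N9-C5 breaks. The whole step is `O=[CH:5][NH:9]C[CH:4]=[O:8]>>O=[CH:5][O:8][C@H:4]1C[NH:9]1`. In the reactant `O=[CH:5][NH:9]C[CH:4]=[O:8]`, N9 carries the formyl carbon C5 and, through a methylene group, is linked to the aldehyde carbon C4, which is doubly bonded to O8. In the product `O=[CH:5][O:8][C@H:4]1C[NH:9]1`, N9 is bonded to C4, and with the methylene carbon these atoms make a ring of three. The formyl group now hangs on O8, and O8-C4 drops to a single bond. So the formyl carbon changes hands from nitrogen to oxygen while the nitrogen takes the aldehyde carbon.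

At the saddle point the reacting atoms C4, O8, C5 and N9 form a ring of four atoms. That structure and the minima on both sides of it were optimised at B3LYP-D3(BJ)/def2-SVP in the gas phase; every other level is a single point on those structures.

Now your question can be put precisely. How high is the climb at the level that found the geometries? What do the two other levels give for it? And what does each give for the energy of the reaction?

A convention comes ahead of any energy: barriers are counted from the minimum at the reactant end of the path; unless something else is named they are given in electronic energy, in the gas phase, at B3LYP-D3(BJ)/def2-SVP.

For the climb, the barrier in electronic energy above the minimum at the reactant end of the path in the gas phase, always with the saddle point and the minima on both sides as optimised at B3LYP-D3(BJ)/def2-SVP, comes to 68.8 kcal/mol at B3LYP-D3(BJ)/def2-SVP, 64.6 kcal/mol at M06-2X/def2-TZVP and 65.6 kcal/mol at ωB97M-V/def2-TZVP.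

The reaction energies come next, in the same order of levels. At the geometry's own level the calculation finds a 31.1 kcal/mol reaction energy in electronic energy between the minima at the two ends of the path at B3LYP-D3(BJ)/def2-SVP in the gas phase. The next level yields a 25.1 kcal/mol reaction energy in electronic energy between the minima at the two ends of the path at M06-2X/def2-TZVP//B3LYP-D3(BJ)/def2-SVP in the gas phase. The third comes out with a 28.2 kcal/mol reaction energy in electronic energy between the minima at the two ends of the path at ωB97M-V/def2-TZVP//B3LYP-D3(BJ)/def2-SVP in the gas phase.

What remains is the part you asked about, each other level set against the geometry's own. For the one, going from B3LYP-D3(BJ)/def2-SVP to M06-2X/def2-TZVP//B3LYP-D3(BJ)/def2-SVP, in electronic energy in the gas phase, lowers the barrier, counted from the minimum at the reactant end of the path, by 4.2 kcal/mol. For the other, going from B3LYP-D3(BJ)/def2-SVP to ωB97M-V/def2-TZVP//B3LYP-D3(BJ)/def2-SVP, in electronic energy in the gas phase, lowers the barrier, counted from the minimum at the reactant end of the path, by 3.2 kcal/mol.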